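The reactant `C=N[CH:6]([OH:3])[CH:5](C)[CH:4]=[O:1]` carries three functional groups along a short carbon chain. C6 bears the hydroxyl group, whose oxygen is O3 and whose hydrogen is H3, and it also bears the nitrogen of a methylene imine. The neighbouring carbon C5 bears a methyl group and the aldehyde carbon C4, which is doubly bonded to O1. Counting round from O1 through C4, C5, C6 and O3 to H3 gives six atoms, and these make up the ring of the transition state. The products are the enol `C/[CH:5]=[CH:4]/[OH:1]` and the fragment `C=N[CH:6]=[O:3]`. To get there, O3-H3 breaks and O1-H3 forms, which moves the hydrogen from one oxygen to the other. C5-C6 breaks, which divides the chain into two molecules. C6-O3 rises to a double bond, C4-C5 rises to a double bond, and C4-O1 drops to a single bond.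

From the structures alone, a forecaster reasoned that the hydrogen would pass cheaply between the two oxygens and would therefore run ahead of the carbon-carbon cleavage. It reasoned that the carbon-carbon bond should give way decisively only once enolate-like character had been created on the aldehyde side. Within the transfer itself, the forecaster expected the old bond to hydrogen to stretch before the new one was made. The forecaster concluded that a path with hydrogen motion ahead of heavy-atom motion would look like two stages. The forecaster judged the products to be no more stable than the reactant, and it reasoned that this should put the transition state in the middle of the path. The forecaster argued that the barrier should be set by the cleavage of a carbon-carbon single bond with no help from acid or base and with only moderate stabilisation of the products.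

Two conventions are needed to follow the path. For the energies, what follows is electronic energy at B3LYP-D3(BJ)/def2-SVP in the gas phase wherever nothing else is named, with each barrier counted from the minimum at the reactant end of the path. For the bonds, by bond order is meant the Wiberg bond order in the IAO basis.

The place to look is the top of the path, where the position of H3 between the two oxygens and the separation of the two carbons can be read side by side: at 57% of the stretch of the path in which the bonds change the electronic energy at B3LYP-D3(BJ)/def2-SVP in the gas phase is 29.9 kcal/mol above the minimum at the reactant end of the path, with O1-H3 at 1.14 Å (bond order 0.50), O3-H3 at 1.28 Å (0.37), C5-C6 at 2.07 Å (0.41). The climb to this point comes out in the calculation as a barrier of 29.9 kcal/mol in electronic energy above the minimum at the reactant end of the path at B3LYP-D3(BJ)/def2-SVP in the gas phase. Beside it, on the same geometries, the calculation gives a barrier of 35.1 kcal/mol in electronic energy above the minimum at the reactant end of the path at ωB97M-V/def2-TZVP//B3LYP-D3(BJ)/def2-SVP in the gas phase. On the height of the climb, the blind forecast of 38.0 kcal/mol for the barrier in electronic energy above the minimum at the reactant end of the path at B3LYP-D3(BJ)/def2-SVP in the gas phase came out 8.1 kcal/mol too high. On the location of the top, the blind forecast that the transition state would be central holds: judged by how far the bond changes have come, the transition state is central.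

How do the two bonds to hydrogen stand relative to one another? On their sequence, the forecast that O3-H3 would change before O1-H3 along the path stays open: the calculation does not settle it. On the form of the path as a whole, the forecast that the path would run in two stages does not hold: the path runs in one stage.

What remains is the product end, where the question is which oxygen carries H3 and what is left between the two fragments: at 99% of the stretch of the path in which the bonds change the electronic energy at B3LYP-D3(BJ)/def2-SVP in the gas phase is 22.9 kcal/mol above the minimum at the reactant end of the path, with O1-H3 at 0.99 Å (bond order 0.75), O3-H3 at 1.71 Å (0.10), C5-C6 at 2.45 Å (0.11).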